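`[H]/N=[CH:9]\[CH2:8][CH2:7][NH:1]C`

I start with the drawn chain. C9 carries a double bond to a nitrogen that bears one hydrogen. Next to C9 sits the methylene C8, then the methylene C7, and C7 is bonded to N1. N1 carries a hydrogen and a methyl group. So the chain has a nitrogen at each end, with three carbons between them. Now the reaction itself: `[H]/N=[CH:9]\[CH2:8][CH2:7][NH:1]C>>[CH2:8]=[CH2:7].[H]/N=[CH:9]\[NH:1]C`.

I read the bonds off that line. N1-C9 forms. C8-C9 breaks. C7-N1 breaks. C7-C8 rises to a double bond. That makes one new bond and two lost ones. The two methylene carbons leave as `C=C`, and the rest stays behind as `[H]/N=C\NC`.

At the saddle point the reacting atoms form a ring of four atoms: N1, C9, C8 and C7. That saddle point and the minima on both sides were optimised at B3LYP-D3(BJ)/def2-SVP. Every other level I take up is a single point on those geometries.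

Three questions are open. How high does this saddle point stand above the reactant end? How far does that number differ from level to level? And what separates the two ends of the path?

I fix the convention now. What follows is electronic energy at B3LYP-D3(BJ)/def2-SVP in the gas phase wherever nothing else is named, with each barrier counted from the minimum at the reactant end of the path.

The shifts come first. I begin with the level that keeps the same basis set. In electronic energy in the gas phase, the change from B3LYP-D3(BJ)/def2-SVP to B3LYP/def2-SVP//B3LYP-D3(BJ)/def2-SVP raises the barrier, counted from the minimum at the reactant end of the path, by 1.5 kcal/mol. Next I change functional and basis set at once. In electronic energy in the gas phase, the change from B3LYP-D3(BJ)/def2-SVP to ωB97M-V/def2-TZVP//B3LYP-D3(BJ)/def2-SVP raises the barrier, counted from the minimum at the reactant end of the path, by 2.2 kcal/mol.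

Now I turn to the barriers themselves, level by level. With the saddle point and the minima on both sides kept as optimised at B3LYP-D3(BJ)/def2-SVP, the barrier in electronic energy above the minimum at the reactant end of the path in the gas phase comes to 71.1 kcal/mol at B3LYP-D3(BJ)/def2-SVP, 72.5 kcal/mol at B3LYP/def2-SVP, 72.1 kcal/mol at M06-2X/def2-TZVP and 73.3 kcal/mol at ωB97M-V/def2-TZVP.

One question remains, the two ends of the path. I keep the same order of levels. The step starts with a 9.0 kcal/mol reaction energy in electronic energy between the minima at the two ends of the path at B3LYP-D3(BJ)/def2-SVP in the gas phase. Beside it I set a 7.7 kcal/mol reaction energy in electronic energy between the minima at the two ends of the path at B3LYP/def2-SVP//B3LYP-D3(BJ)/def2-SVP in the gas phase. Then I write down a 10.3 kcal/mol reaction energy in electronic energy between the minima at the two ends of the path at M06-2X/def2-TZVP//B3LYP-D3(BJ)/def2-SVP in the gas phase. I close the list with a 10.6 kcal/mol reaction energy in electronic energy between the minima at the two ends of the path at ωB97M-V/def2-TZVP//B3LYP-D3(BJ)/def2-SVP in the gas phase.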